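A: Take the step as drawn: `C[C@H]1CC[C@@]2(C)[C@H]([C@]1(C)Cc1c([c:2](OC(C)=O)[cH:6][c:4](C(=O)OC)c1)OC(C)=O)CCCC2=C.[CH3:7]>>CC(=O)O[C:2]1=C(C(=C[C:4](C(=O)OC)[C@H:6]1[CH3:7])C[C@@]1([C@@H](C)CC[C@@]2(C(CCC[C@H]21)=C)C)C)OC(=O)C`. The forecaster thought first of the price: the ring would lose its aromatic character at C6. That loss should be partly repaid by a delocalized radical, with the spin on C4, C2 and the ring carbon bearing the alkyl chain.

B: The drawing shows an addition of a small carbon radical to a carbon of a six-membered aromatic ring. Which substituent would count for the barrier?

A: The forecaster judged the ester group on C4 to be the key one. Its carbonyl should spread the spin further, and part of that benefit should be felt at the transition state. The acetoxy group on C2 should add a small stabilization.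

B: And how would that reach an estimate of the height?

A: The forecaster reasoned from methyl addition to plain benzene. The methyl radical was thought to be only mildly nucleophilic, so the forecaster expected the electron-withdrawing ester and the extra delocalization to bring the barrier down. Weak attraction between the fragments might also help slightly.

B: What about the forming bond?

A: The step should release energy, so the transition state should be early, with a long separation between C6 and C7. The forecaster expected the lowered barrier to keep that separation close to what additions of this kind show, or marginally beyond it.

B: Then to the calculation. What stands behind its numbers?

A: The scale is gas-phase electronic energy, from the separated molecules. A neural network potential named OrbMol v2 gave both geometries and energies.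

B: How high is the climb?

A: The calculation shows a barrier of 4.1 kcal/mol. The blind forecast of 6.5 kcal/mol for the barrier lies 2.4 kcal/mol over the calculated value. A single initial conformer stands behind the barrier.

B: And the energy of the two sides?

A: The addition comes with a reaction energy of -22.5 kcal/mol, between the isolated, relaxed molecules of both sides.

B: What do the ring bonds at C6 look like?

A: On the side of the ester group, the ring has C4-C6 measuring 1.39 Å at the path's start, C4-C6 measuring 1.41 Å at the transition state and C4-C6 measuring 1.50 Å at the product end. On the side of the acetoxy group, the optimised structures have C6-C2 of length 1.37 Å at the start of the path, C6-C2 measuring 1.40 Å at the transition state and C6-C2 measuring 1.49 Å at the end of the path.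

B: And the new bond itself?

A: The product has C6-C7 measuring 1.55 Å at the path's product end. The saddle point has C6-C7 of length 2.21 Å at the transition state. The guess of 2.32 Å for C6-C7 is 0.11 Å longer than the calculated value. The potential aims to copy ωB97M-V in def2-TZVPD. The energy of the separated reactants was raised by four tenths of a kcal/mol, to match DFT on like steps.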